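We put the step on the board: `C[C:3](C)(/[CH:7]=[CH:2]/c1ccoc1)[S:8][C:9]#[N:6]>>C[C:3](C)=[CH:7][C@H:2](c1ccoc1)[N:6]=[C:9]=[S:8]`. The forecaster pictured C3 as a tertiary allylic center that should hold positive character well as the sulfur left.

We read the drawing next. C3 carries two methyl groups and is bonded to S8, S8 is bonded to C9, and C9 is tied to N6 by a triple bond. C7 and C2 share a double bond, and C2 carries the furyl group. N6-C2 forms and S8-C3 breaks. On the right of the arrow, C3-C7 rises to a double bond and C7-C2 drops to a single bond. C9-S8 rises to a double bond and N6-C9 drops to a double bond. The atoms C3, C7, C2, N6, C9 and S8 make up a ring of six atoms at the transition state.

The step drawn here, read from left to right, is a [3,3]-sigmatropic rearrangement of an allylic cyanate or thiocyanate to an isocyanate or isothiocyanate.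

Back to the forecaster's line of thought. The forecaster reasoned that S8-C3 should stretch a long way before much new bonding reached C2. The furyl group was thought to spread charge through the allylic system. The thiocyanate fragment would carry the complementary negative character on N6 and S8. The forecaster expected the tertiary carbon and the furyl group to bring the barrier down. The forecaster judged that the step would run downhill, and that this would lean the transition state toward the reactant. The long breaking bond should pull the other way, so the forecaster concluded that bond breaking and bond forming would make roughly even progress. A central transition state would be the result. The forecaster guessed a length for S8-C3 and one for N6-C2, and it guessed one height for the barrier.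

Let us go to the saddle point. The calculation locates it with a single imaginary frequency of 173i cm-1. N6-C2 makes up 80% of the stretching of the two forming and breaking bonds in the imaginary mode, while S8-C3 makes up 20% of the stretching of the two forming and breaking bonds in the imaginary mode.

Take the bond that breaks. It starts out with an S8-C3 distance of 1.93 Å at the reactant end of the path. The optimised saddle point has an S8-C3 distance of 3.03 Å at the transition state; the forecast of 2.55 Å for S8-C3 turned out 0.48 Å too short.

Now the bond that forms. It ends the path with an N6-C2 distance of 1.45 Å at the product end of the path. At the saddle point we find an N6-C2 distance of 2.18 Å at the transition state. The forecast of 2.35 Å for N6-C2 turned out 0.17 Å too long.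

How far has each bond come? For that question we need one more convention: the charges are IAO charges and the bond orders are of Wiberg's kind, in the IAO basis, at B3LYP-D3(BJ)/def2-SVP. The two bonds in question stand at N6-C2 with a bond order of 0.28 at the transition state and S8-C3 with a bond order of 0.12. The allyl part of the ring carries C3-C7 with a bond order of 1.59 and C7-C2 with a bond order of 1.29. The sulfur-carbon-nitrogen part of the ring carries C9-S8 with a bond order of 1.56 and N6-C9 with a bond order of 2.36.

On the board we write the progress of each bond. N6-C2 has made 29% of its change in bond order. S8-C3 has made 87% of its change in bond order, and S8-C3 is further along than N6-C2 at the transition state. Bond breaking and bond forming have thus made less even progress than the forecaster concluded they would. The two forming and breaking bonds have made 58% of their change in bond order on average at the transition state, with a synchronicity of 0.50 at the transition state. The blind forecast that the transition state would be central holds: the saddle point is central.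

That leaves the energies. The setting, unless another is named: electronic energy, ωB97M-V/def2-TZVP//B3LYP-D3(BJ)/def2-SVP, the gas phase, with a barrier measured from the reactant at its lowest located minimum. The two ends of the path are separated by a -0.5 kcal/mol reaction energy at ωB97M-V/def2-TZVP//B3LYP-D3(BJ)/def2-SVP in the gas phase, in electronic energy, between the reactant and the product, each at its lowest located minimum.

For the climb to the saddle point, keeping the structures of the saddle point and of the minima on both sides as B3LYP-D3(BJ)/def2-SVP gave them, the barrier in electronic energy above the reactant at its lowest located minimum in the gas phase is 13.8 kcal/mol at B3LYP-D3(BJ)/def2-SVP, 21.5 kcal/mol at M06-2X/6-311+G(d,p), 21.4 kcal/mol at M06-2X/6-31G(d), 20.2 kcal/mol at ωB97X-D/6-311+G(d,p) and 22.6 kcal/mol at ωB97M-V/def2-TZVP. The blind forecast of 22.0 kcal/mol for the barrier in electronic energy above the reactant at its lowest located minimum at ωB97M-V/def2-TZVP//B3LYP-D3(BJ)/def2-SVP in the gas phase turned out 0.6 kcal/mol too low, which counts as a hit.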